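In `[H]/[N:5]=[CH:3]\C(=C)C.C[O:4][CH3:9]>>C=C(C)[CH:3]([NH:5][CH3:9])[O:4]C` the bonds to be made are C9-N5 and O4-C3, the bond to be broken is C9-O4, and C3-N5 drops to a single bond. What changes in this step is this: a carbon-nitrogen bond forms, a carbon-oxygen bond forms, a carbon-oxygen bond breaks and a carbon-nitrogen double bond becomes a single bond; the class of this step holds steps that start from two molecules, taken from a public data set and computed anew, that share one pattern of such changes with it. The sorting looks at the changing bonds and at which of them share an atom, at nothing beyond in the molecules; the members hold up to 10 non-hydrogen atoms.

What are the two molecules that meet? The first is an imine, with C3 and N5 joined by its double bond. N5 bears one hydrogen. C3 bears one hydrogen and an alkenyl carbon, and that carbon carries a methylene end and a methyl group. The second is dimethyl ether, in which O4 stands between two methyl groups; C9 is the carbon of one of them.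

Which part of the ether goes to which atom of the imine? The ether is split at O4 into two fragments. The methyl group of C9 ends on N5, and O4 with its other methyl group ends on C3 as a methoxy group.

Which atoms make up the reacting centre? At the saddle point C3, N5, C9 and O4 form a ring of four atoms.

What is new in the product? C3 carries the methoxy oxygen O4 and the amine nitrogen N5 on one carbon, beside its hydrogen and the alkenyl carbon. N5 bears the methyl carbon C9 beside its hydrogen.

Measured from the separated molecules, the two barriers share one level, B3LYP-D3(BJ)/def2-SVP, which also gave geometries and harmonic frequencies; each gas counts as ideal, 1 atm, 298.15 K; in this class two molecules meet at the saddle point. Zero-point energy, thermal enthalpy and entropy all change on the way up; the first two changes, and minus the temperature times the third, make the electronic barrier a free energy of activation. The electronic barrier of this step, 71.6 kcal/mol, becomes 82.1 kcal/mol in free energy: the correction amounts to +10.5 kcal/mol. Two molecules become one unit at the saddle point, so free motion turns into vibration: the entropy term alone comes to +11.5 kcal/mol. Four in five of 65 counted steps of the class show a correction from +10.7 kcal/mol to +14.0 kcal/mol, median +12.3 kcal/mol; this step's correction lies under that range. For a further step of the class: its electronic barrier plus 12.3 kcal/mol, margin 1.7 kcal/mol: enough in at least four of five counted steps. On this step the rule predicts 83.9 kcal/mol, the calculation finds 82.1 kcal/mol, 1.8 kcal/mol away, outside the margin.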